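`CO[C-:1]([CH:2]=[CH2:6])[N+:3](C)=[CH2:7]>>CO[C:1]1=[CH:2][CH2:6][CH2:7][N:3]1C`

`C[N+:3]([C-:1](c1ccccc1F)[CH:2]=[CH2:6])=[CH2:7]>>C[N:3]1[C:1](c2ccccc2F)=[CH:2][CH2:6][CH2:7]1`

Each of the two reactions drawn here, read from left to right, is a 1,5-electrocyclisation of a C-vinyl azomethine ylide.

One change separates the two structures: the group on C1 is a methoxy group in the methoxy member, joined through its oxygen, and a 2-fluorophenyl group in the 2-fluorophenyl member, joined through a ring carbon whose neighbour in the ring bears the fluorine. All the rest is common to both. Each reactant is an open chain with two formal charges, minus on C1 and plus on N3. N3 carries a methyl group and is double-bonded to the methylene end C7. C1 is also bonded to C2, which is double-bonded to the methylene end C6. That makes a five-atom chain: C6, C2, C1, N3, C7. As drawn, one bond forms, C7-C6, and it closes the ring; no bond breaks. C2-C6 drops to a single bond, N3-C7 drops to a single bond, and C1-C2 rises to a double bond. The changed group sits on C1, the middle atom of the chain: C1 is one end of that new double bond and lies two bonds from each of C6 and C7. Each product is a neutral five-membered ring of C1, C2, C6, C7 and N3, with the methyl group still on N3 and the varied group still on C1.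

Two barriers that lie 1.0 kcal/mol or less apart count as too close to call; no structure is optimised anew in the solvent model: the geometries are the gas-phase ones; electronic energy and the level B3LYP-D3(BJ)/def2-SVP apply to every barrier here; for either member a barrier is the height above the reactant at its lowest located minimum.

The methoxy member comes to a barrier of 10.0 kcal/mol in the gas phase, the 2-fluorophenyl member to one of 12.0 kcal/mol; the gap is 2.0 kcal/mol, and the lower barrier is the methoxy member's.

The methoxy member's barrier stands at 10.5 kcal/mol and the 2-fluorophenyl member's at 11.9 kcal/mol in a conductor-like polarizable continuum model of toluene; the methoxy member's is the lower by 1.4 kcal/mol.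

The methoxy member's barrier moves by +0.5 kcal/mol from the gas phase to the conductor-like model of toluene, the 2-fluorophenyl member's by -0.1 kcal/mol; the 2-fluorophenyl member's barrier less the methoxy member's makes a gap of +2.0 kcal/mol before the change and of +1.4 kcal/mol after, a move of 0.6 kcal/mol.

Among 141 counted pairs that 99 reactions of the class form, by size, the median move is 0.2 kcal/mol for a barrier and 0.2 kcal/mol for a gap, and eight gaps of ten move by 0.5 kcal/mol or less; of the 72 pairs whose gap is called in the gas phase, the order in the conductor-like model of toluene is the same in 62, the reverse in none and too close to call in 10; the count takes in this pair too.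

Should a further pair of this class come up, what the gap is in the gas phase serves as the estimate in the conductor-like model of toluene, and eight of ten stay within 0.5 kcal/mol of that; a barrier's own median move, 0.2 kcal/mol, does not exceed a gap's 0.2 kcal/mol; the 0.5 kcal/mol comes from the spread of the gaps' moves and says nothing of the error of the continuum model.

This pair's own move of the gap, 0.6 kcal/mol, lies beyond the 0.5 kcal/mol that covers eight cases of ten; the pair's order holds: the methoxy member has the lower barrier in the gas phase and in the conductor-like model of toluene.

How often such an estimate holds was counted on some computed cases of the class; for further cases it may hold less often.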